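How close can a forecast made from the structures alone come to the transition state of this reaction?

Let us take it slowly, starting with what the forecaster had in front of it, which was this drawing: `O=[N+]([O-])c1cccc([N:9]=[N+:2]=[N-:6])c1.N#C[C:5]#[C:8]C#N>>N#C[c:5]1[n:9](-c2cccc([N+](=O)[O-])c2)[n:2][n:6][c:8]1C#N`. It also had the bonds that change and the question, while every number of the calculation stayed hidden from it. The step drawn here, read from left to right, is a 1,3-dipolar cycloaddition of an azide to an alkyne. Partner A is `[N-:6]=[N+:2]=[N:9]c1cccc([N+](=O)[O-])c1`, which bears N2, N6 and N9, and partner B is `N#C[C:5]#[C:8]C#N`, which bears C5 and C8.

Read the drawing first. In partner A a chain of three nitrogens hangs on a benzene ring, with N9 joined to the ring and N6 at the free end, and a nitro group stands in the meta position. In partner B a triple bond joins C5 and C8, and each of these two carbons carries one cyano group. Two bonds form, N9-C5 and N6-C8. No bond breaks. The product is a five-membered ring of three nitrogens and two carbons, and it keeps both cyano groups and the nitrophenyl ring.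

Now follow the forecaster's reasoning, one question at a time, beginning with the barrier. The forecaster reasoned that two cyano groups would give the alkyne a very low-lying empty orbital. It expected the filled orbital of the azide to feed that empty orbital, with the azide as the nucleophile. The forecaster thought the nitro group would pull density out of the azide and push the barrier up slightly. It judged the alkyne so activated that the barrier should stay well under that of an ordinary azide and alkyne pair.

Then the two forming bonds. The forecaster reasoned, mistakenly, that the terminal nitrogen N6 would carry the larger donor coefficient, which in an azide lies on the substituted nitrogen, here N9. It expected N6-C8 to be the shorter forming bond. On the same mistaken premise, N9 with its aryl group was thought to be the less nucleophilic end, though it is the more nucleophilic one, and N9-C5 was expected to lag behind.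

Last, the look of the transition state. The forecaster expected a strongly exothermic step. It reasoned that the saddle point should then lie on the reactant side with both forming bonds still long. It concluded that the transition state would be early.

Now the calculation, beginning with the climb. Unless something else is named, an energy here is an electronic energy at ωB97M-V/def2-TZVP on geometries from B3LYP-D3(BJ)/def2-SVP in the gas phase and a barrier is counted from the separated molecules. One set of structures, the saddle point and the minima on both sides as optimised at B3LYP-D3(BJ)/def2-SVP, gives a barrier in electronic energy above the separated molecules in the gas phase of 14.0 kcal/mol at B3LYP-D3(BJ)/def2-SVP, 12.6 kcal/mol at B3LYP-D3(BJ)/6-31G(d), 16.6 kcal/mol at B3LYP-D3(BJ)/def2-TZVP, 18.4 kcal/mol at ωB97X-D/6-311+G(d,p) and 17.7 kcal/mol at ωB97M-V/def2-TZVP. The blind forecast of 17.0 kcal/mol for the barrier in electronic energy above the separated molecules at ωB97M-V/def2-TZVP//B3LYP-D3(BJ)/def2-SVP in the gas phase proved 0.7 kcal/mol too low, which counts as a hit. Across the whole step the calculation arrives at a -68.5 kcal/mol reaction energy at ωB97M-V/def2-TZVP//B3LYP-D3(BJ)/def2-SVP in the gas phase, in electronic energy, between the separate, relaxed molecules of the two sides.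

What does the climb cost each partner on the way to the saddle point? The electronic distortion energy of partner A at B3LYP-D3(BJ)/def2-SVP in the gas phase, 17.9 kcal/mol, is larger than that of partner B, 12.9 kcal/mol. The 17.9 kcal/mol of electronic energy to distort partner A, the 12.9 kcal/mol of electronic energy to distort partner B and the electronic interaction energy of -16.8 kcal/mol between them add up to the barrier of 14.0 kcal/mol in electronic energy above the separated molecules at B3LYP-D3(BJ)/def2-SVP in the gas phase.

Which pair of frontier orbitals stands closest in energy? The gap from the HOMO of partner A to the LUMO of partner B at B3LYP-D3(BJ)/def2-SVP, 3.7 eV, is smaller than the gap from the HOMO of partner B to the LUMO of partner A at B3LYP-D3(BJ)/def2-SVP, 6.3 eV.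

Next comes the charge between the two molecules. The bond orders are of Wiberg's kind, in the IAO basis and the charges are IAO charges, at B3LYP-D3(BJ)/def2-SVP. Partner A has given up 0.13 e of charge at the transition state, and partner B has taken up 0.13 e of charge at the transition state.

Now the geometry of the saddle point, one new bond at a time. The optimised structure has N9-C5 measuring 2.13 Å at the transition state. The forecast of 2.35 Å for N9-C5 proved 0.22 Å too long. For the bond from the terminal nitrogen, the computed structure shows N6-C8 measuring 2.15 Å. The forecast of 2.15 Å for N6-C8 proved exactly right, which counts as a hit.

How far have these bonds come? The saddle point carries an N9-C5 bond order of 0.30 beside an N6-C8 bond order of 0.31. At the transition state, N9-C5 and N6-C8 are about equally far along, with a synchronicity of 0.98 at the transition state. On average the two forming bonds stand at 24% of their change in bond order at the transition state. Seen along the whole reaction, the path has a single stage. On where the saddle point lies, the blind forecast that the transition state would be early holds: the saddle point is early.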